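`Cl/[CH:1]=[CH:7]\[CH:9]=[CH:8]/[CH:4]=[CH2:2]>>Cl[C@@H:1]1[CH2:2][CH:4]=[CH:8][CH:9]=[CH:7]1`

`CC(=O)O/[CH:1]=[CH:7]\[CH:9]=[CH:8]/[CH:4]=[CH2:2]>>CC(=O)O[C@H:1]1[CH2:2][CH:4]=[CH:8][CH:9]=[CH:7]1`

The pair shown is made of two reactions of a single class: from left to right as drawn, a 6 pi electrocyclic ring closure each time.

The single change between the two structures is the group on C1: a chlorine atom in the chloro member, an acetoxy group in the acetoxy member. On the left-hand side of each reaction stands an open chain of six carbons, running C1, C7, C9, C8, C4, C2, with three double bonds and a methylene end at C2. On the right-hand side the same six carbons form a six-membered ring, and C2 is a ring methylene. For both members the new bond C2-C1 forms and closes the ring. C4-C8 and C9-C7 each rise to a double bond, and C7-C1, C8-C9 and C2-C4 each drop to a single bond. The changed group stands directly on C1 on each side, an atom whose bonds change. On the left-hand side C1 is the chain end opposite C2; on the right-hand side it is the ring carbon between C2 and C7, bearing the group and one hydrogen. In the acetoxy member an oxygen is the atom bonded to C1, and the carbonyl carbon and the methyl group of that group lie further off.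

Only the medium changes; the reaction energies stay electronic and at B3LYP-D3(BJ)/def2-SVP; reaction energies are ranked with their signs, the more negative being the lower, and not ranked at 1.0 kcal/mol or less apart; for both members the reaction energy is taken between the reactant and the product, each at its lowest located minimum, right-hand side less left-hand side; reactants and products keep their gas-phase structures, and the solvent model is applied to these in a single-point calculation.

The reaction energies in the gas phase are -17.2 kcal/mol (the chloro member) and -14.7 kcal/mol (the acetoxy member): a difference of 2.5 kcal/mol, and the chloro member lies lower.

For the reaction energy in a conductor-like polarizable continuum model of acetonitrile the calculation returns -18.0 kcal/mol for the chloro member and -14.8 kcal/mol for the acetoxy member, so that the chloro member lies 3.2 kcal/mol lower.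

Subtracting the chloro member's reaction energy from the acetoxy member's gives the energy of a formal exchange: the acetoxy member's reaction forwards, the chloro member's backwards.

Between the gas phase and the conductor-like model of acetonitrile the shifts in reaction energy are -0.8 kcal/mol for the chloro member, -0.1 kcal/mol for the acetoxy member: the difference goes from +2.5 kcal/mol to +3.2 kcal/mol, a change of 0.7 kcal/mol.

For 108 pairs from 88 reactions of the class, a pair's difference changes by a median of 0.2 kcal/mol, against 0.4 kcal/mol for a reaction energy alone, both as sizes; in eight pairs out of ten the change is 0.6 kcal/mol or less; a lower member is named in the gas phase in 81 pairs; in the conductor-like model of acetonitrile that member stays lower in 73, gives way in none, and the call is too close in 8; that count includes this pair.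

If a further pair from the class is to be judged, carry the difference in the gas phase over unchanged; eight times out of ten the difference in the conductor-like model of acetonitrile lies within 0.6 kcal/mol of that; the lower member stays the lower in 73 of 81 pairs that can be ranked; the 0.2 kcal/mol of a difference compares with 0.4 kcal/mol for a reaction energy on its own: at least double; what is measured is the change of medium, not the error of the continuum model.

For this pair the rule is off by 0.7 kcal/mol, a miss outside the 0.6 kcal/mol that covers eight pairs in ten; and the chloro member keeps the lower reaction energy from the gas phase to the conductor-like model of acetonitrile.

How often such an estimate holds was counted on some computed cases of the class; for further cases it may hold less often.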